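In `C[C@H:9]1[CH:3]=[C:7](c2ccc(Cl)cc2)[CH2:2][S:1]1(=O)=O>>C/[CH:9]=[CH:3]\[C:7](c1ccc(Cl)cc1)=[CH2:2].O=[S:1]=O`, C9-S1 breaks and C2-S1 breaks, C9-C3 rises to a double bond, C7-C2 rises to a double bond, and C3-C7 drops to a single bond. Those are all the changes: five bonds are involved, and none of them joins two atoms that were apart in the starting material.

The starting material `C[C@H:9]1[CH:3]=[C:7](c2ccc(Cl)cc2)[CH2:2][S:1]1(=O)=O` is a five-membered ring of one sulfur and four carbons, a cyclic sulfone. Going round the ring from sulfur, the atoms run S1, C2, C7, C3, C9 and back to S1. S1 carries two oxygens. The ring's one double bond lies between C3 and C7. C2 is a plain methylene with two hydrogens, C3 carries one hydrogen, and C7 carries the chlorophenyl group. C9 carries a hydrogen and the methyl group, and it is the ring's stereocentre.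

Sulfur is held by two carbon-sulfur bonds, one on each side of the alkene, and both have to go for it to leave. S1 departs with its two oxygens as sulfur dioxide, `O=S=O`, and the four carbons C2, C7, C3 and C9 stay linked in a chain as the diene `[CH2:2]=[C:7](/[CH:3]=[CH:9]\C)c1ccc(Cl)cc1`. In that chain the double bonds sit at the two ends, and the old ring double bond has become the single bond in the middle. The chlorophenyl group stays on C7, an inner carbon of the diene, and the methyl group stays on C9, at one end, drawn cis to C7. C9 is now an alkene carbon, and its stereocentre is gone.

Counting electrons as drawn, three pairs are redistributed: the two that held sulfur to carbon and the one in the ring double bond. Two of them end up in the new double bonds on carbon, and one stays on sulfur as its lone pair.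

How high is the pass between the ring and the two products?

No structure was relaxed in a solvent: each number there rests on single points at the gas-phase geometries and is set against the gas phase; energies are electronic, at B3LYP-D3(BJ)/def2-SVP, the barrier counted from the minimum at the reactant end of the path; 0.5 kcal/mol or less counts as about the same. For the extrusion of sulfur dioxide the calculation gives a barrier of 23.4 kcal/mol in the gas phase. In the conductor-like model acetonitrile raises the barrier by 1.4 kcal/mol and toluene raises it by 0.9 kcal/mol. In SMD acetonitrile raises the barrier by 1.5 kcal/mol and toluene raises it by 0.8 kcal/mol. The conductor-like model and SMD lie within 0.5 kcal/mol of each other in the barrier, for each solvent. Charges are IAO charges. As drawn, the labelled atoms are S1 of the sulfone and the ring carbons C2, C3, C7 and C9, and at them C9-S1 and C2-S1 break, C9-C3 and C7-C2 rise to double bonds, and C3-C7 drops to a single bond. The labelled atoms bear 0.64 e less charge, whatever its sign, at the transition state than at the reactant end of the path. Of every 100 steps computed alike whose labelled atoms bear over 0.10 e less charge, signs aside, at the transition state, acetonitrile in the conductor-like model lowers the barrier in 31, leaves it about the same in 37 and raises it in 32: this step is one of the 32 with the higher barrier; in SMD acetonitrile raises this step's barrier. On the same geometries the more reliable ωB97M-V/def2-TZVP gives this step a gas-phase barrier of 37.6 kcal/mol.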